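Which bonds change in the step `[CH:4]#[N+:3][CH2-:2].CC(=O)OCC[C:5]#[CH:1]>>CC(=O)OCC[C:5]1=[CH:1][CH:4]=[N:3][CH2:2]1`, and what barrier does the calculation give it? As drawn, from left to right, this step is a 1,3-dipolar cycloaddition of a nitrile ylide to an alkyne. In the alkyne `[CH:1]#[C:5]CCOC(C)=O`, the terminal carbon C1 bears one hydrogen, and C5 bears a two-carbon chain ending in the oxygen of an acetate ester group. In `[CH:4]#[N+:3][CH2-:2]`, C4 bears one hydrogen and is triply bonded to N3, which carries the formal positive charge. N3 is joined by a single bond to C2, a methylene end with the formal negative charge. The two ends of this partner are C4 and C2, with N3 between them. Two bonds form: C4-C1 and C2-C5. C1-C5 drops from a triple to a double bond. The neutral product `CC(=O)OCC[C:5]1=[CH:1][CH:4]=[N:3][CH2:2]1` holds a new five-membered ring of C5, C1, C4, N3 and C2. In that ring, C4 bears one hydrogen and a double bond to N3, C1 bears one hydrogen and a double bond to C5, C2 is a ring methylene, and C5 bears the ester-ended chain. Geometries from B3LYP-D3(BJ)/def2-SVP; on them electronic energies in the gas phase, barriers from the separated molecules. The barrier of this step: 7.1 kcal/mol at B3LYP-D3(BJ)/def2-SVP; 9.4 kcal/mol at ωB97M-V/def2-TZVP; the move, +2.3 kcal/mol. Over 143 steps of the class, computed alike, that change has a median of +2.8 kcal/mol; its middle eight tenths run from +2.2 kcal/mol to +3.5 kcal/mol: this step lies inside that span. The barrier at ωB97M-V/def2-TZVP of a next step computed alike is estimated by its barrier at B3LYP-D3(BJ)/def2-SVP with the class's median added, give or take 0.7 kcal/mol: eight of ten or more of the counted steps lay inside. This step's own barriers, 7.1 kcal/mol at B3LYP-D3(BJ)/def2-SVP and 9.4 kcal/mol at ωB97M-V/def2-TZVP, differ by 2.3 kcal/mol; the sum with the median, 9.9 kcal/mol, is 0.5 kcal/mol off, within the allowance. This step is one of the 143 steps counted.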